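`C[SiH:8](C)[CH2:2][CH:5]=[O:3]>>C[SiH:8](C)[O:3][CH:5]=[CH2:2]`

`CC(C)O[C:5](=[O:3])[CH2:2][SiH:8](C)C>>CC(C)O[C:5]([O:3][SiH:8](C)C)=[CH2:2]`

As drawn, from left to right, either reaction is a 1,3-shift of a silyl group from carbon to oxygen.

The single change between the two structures is the group on C5: a hydrogen atom in the hydrogen member, and an isopropoxy group, bound through its oxygen, in the isopropoxy member. The reactant of the hydrogen member is an aldehyde, with C5 as the carbonyl carbon; the reactant of the isopropoxy member is an isopropyl ester, with C5 as the ester carbonyl carbon. In each, O3 is double-bonded to C5, and C5 is joined to the methylene carbon C2, which carries the silyl group through Si8; Si8 bears two methyl groups and one hydrogen. In both reactions Si8-O3 forms and Si8-C2 breaks, while C2-C5 rises to a double bond and C5-O3 drops to a single bond. The varied group sits on C5, an atom that neither gains nor loses a neighbour: C5 stands next to both C2 and O3, the two atoms that exchange Si8. The product of the hydrogen member is a silyl enol ether, in which C5 keeps its hydrogen and carries O3, now bound to Si8. The product of the isopropoxy member is a silyl ketene acetal, in which C5 carries both O3 and the isopropoxy oxygen.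

Either member's barrier starts from the reactant at its lowest located minimum; the barriers are told in electronic energy, in the gas phase; which barrier is the lower is said only for gaps over 1.0 kcal/mol; each structure is the one optimised at B3LYP-D3(BJ)/def2-SVP, whatever the level of its energy. At B3LYP-D3(BJ)/def2-SVP the calculation gives 35.0 kcal/mol for the hydrogen member and 37.8 kcal/mol for the isopropoxy member; between the two lies a gap of 2.8 kcal/mol, the hydrogen member being the lower. At ωB97M-V/def2-TZVP the barrier is 31.8 kcal/mol for the hydrogen member and 34.1 kcal/mol for the isopropoxy member; the hydrogen member's is the lower by 2.3 kcal/mol. With the change of level the hydrogen member's barrier moves by -3.2 kcal/mol and the isopropoxy member's by -3.7 kcal/mol; the isopropoxy member's barrier less the hydrogen member's makes a gap of +2.8 kcal/mol before the change and of +2.3 kcal/mol after, a move of 0.5 kcal/mol. For the 196 pairs counted in this class, which 185 reactions make up, a gap moves by 0.4 kcal/mol in the median where a barrier moves by 3.4 kcal/mol (sizes alone), and by 0.8 kcal/mol or less in eight pairs of ten; where the gap is called at B3LYP-D3(BJ)/def2-SVP, in 127 pairs, the order holds at ωB97M-V/def2-TZVP in 117, turns in none and is too close to call in 10; the count holds this pair too. Should a further pair of this class come up, take the gap at B3LYP-D3(BJ)/def2-SVP as the estimate of the gap at ωB97M-V/def2-TZVP, usually to within 0.8 kcal/mol; a barrier by itself moves by 3.4 kcal/mol in the median, at least twice as far as a gap (0.4 kcal/mol); what is counted is how the change of level carries through a pair, not the error of either level. For this pair the gap's move is 0.5 kcal/mol: within the 0.8 kcal/mol of eight in ten; the hydrogen member has the lower barrier at B3LYP-D3(BJ)/def2-SVP and at ωB97M-V/def2-TZVP alike: the order holds.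

How often such an estimate holds was counted on some computed cases of the class; for further cases it may hold less often.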